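`[CH:4]#[N+:2][S-:3].CO[CH:1]=[CH2:5]`

How far does the barrier of a ring closure move when the methoxy group on C1 gives way to a methyl group, and what differs at the transition state? In both members the same partner, `C#[N+][S-]`, adds across a carbon-carbon double bond: `C=COC` in the methoxy member, `C=CC` in the methyl member. The labelled reaction of the methoxy member is `[CH:4]#[N+:2][S-:3].CO[CH:1]=[CH2:5]>>CO[C@@H:1]1[CH:4]=[N:2][S:3][CH2:5]1`. Two bonds form, C4-C1 and S3-C5, and a five-membered ring closes. C1-C5 drops to a single bond, and C4-N2 drops to a double bond. The varied group stands on C1, an atom that gains a bond, and C5, the other carbon of the double bond, stands next to it. Two questions are open. How high is the barrier in each member? And does the change at C1 show up only in the bond at C1, or also in the bond at C5?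

Energies are given in electronic energy at ωB97M-V/def2-TZVP//B3LYP-D3(BJ)/def2-SVP in the gas phase, unless something else is named, and a barrier is counted from the separated molecules. In the calculation, going from the methoxy member to the methyl member lowers the barrier in electronic energy above the separated molecules at ωB97M-V/def2-TZVP//B3LYP-D3(BJ)/def2-SVP in the gas phase by 3.4 kcal/mol, from 13.3 kcal/mol to 9.9 kcal/mol.

The transition states come next. The varied group stands on C1. The bond to inspect at this point is C4-C1. In the optimised geometries, C4-C1 at the transition state of the methyl member, 2.25 Å, is longer than that bond at the transition state of the methoxy member, 2.15 Å. The neighbouring carbon C5 comes next: how long is S3-C5 in each member? For the bond to C5, S3-C5 at the transition state of the methyl member, 2.82 Å, is longer than that bond at the transition state of the methoxy member, 2.76 Å. How far have the two forming bonds come, and how evenly? Bond orders are Wiberg bond orders in the IAO basis, at B3LYP-D3(BJ)/def2-SVP. On these two counts, the two members are about the same in the mean share of their change in bond order that the two forming bonds have made and the synchronicity, all at the transition state. Along the path, the transition state is early in both members.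

Where does each step end? Both members end in a ring with a carbon-nitrogen double bond and a new bond from sulfur to carbon, `CO[C@@H:1]1[CH:4]=[N:2][S:3][CH2:5]1` and `C[C@H:1]1[CH:4]=[N:2][S:3][CH2:5]1`. For these two rings, the reaction energy in electronic energy between the separate, relaxed molecules of the two sides at ωB97M-V/def2-TZVP//B3LYP-D3(BJ)/def2-SVP in the gas phase for the methoxy member, -48.0 kcal/mol, is higher than that for the methyl member, -53.2 kcal/mol. A second pair of barriers stands beside the first: the barrier in electronic energy above the separated molecules at B3LYP-D3(BJ)/def2-SVP in the gas phase for the methoxy member, 8.5 kcal/mol, is higher than that for the methyl member, 5.5 kcal/mol. Does the barrier go along with the C4-C1 distance at the transition state in this pair? In this pair the lower barrier in electronic energy above the separated molecules at ωB97M-V/def2-TZVP//B3LYP-D3(BJ)/def2-SVP in the gas phase goes with the longer C4-C1 distance at the transition state.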